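Question: for the addition of `[CH:1]#[N+:4][NH-:6]` to `[CH2:3]=[C:7](C)[N+](=O)[O-]`, follow the bond changes along the computed path, locate the transition state, and give the barrier.

The reacting atoms close a ring of five: C1, N4 and N6 come from the three-atom partner `[CH:1]#[N+:4][NH-:6]`, C3 and C7 from the alkene `C[C:7]([N+](=O)[O-])=[CH2:3]`. In the first partner C1 carries one hydrogen and is drawn with a triple bond to N4, which bears the formal positive charge; N6 carries one hydrogen and the formal negative charge. In the alkene C3 is the methylene end, and C7 holds both the methyl group and the nitro group. The whole change is written as `[CH:1]#[N+:4][NH-:6].C[C:7]([N+](=O)[O-])=[CH2:3]>>C[C@@:7]1([N+](=O)[O-])[NH:6][N:4]=[CH:1][CH2:3]1`. Two bonds form: C1-C3 is a new bond between carbons, and N6-C7 is a new bond from nitrogen to the substituted carbon. Inside the partners, C1-N4 drops to a double bond and C3-C7 drops to a single bond. The product `C[C@:7]1([N+](=O)[O-])[CH2:3][CH:1]=[N:4][NH:6]1` is a five-membered ring in which C7 has become a stereocentre.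

Three things are open. Where on the path does the transition state lie? Do the two new bonds change together or one after the other? How high is the barrier?

Two conventions are needed for what comes next. For the energies, barriers are counted from the complex of the two partners; unless something else is named they are given in electronic energy, in the gas phase, at B3LYP-D3(BJ)/def2-SVP. For the bonds, by bond order is meant the Wiberg bond order in the IAO basis, by charge the IAO charge.

The place to begin is the reactant end of the path, and what there is to look at is the pair of gaps that have to close, one at the methylene end and one at the substituted carbon. In the calculation, 2% into the stretch of the path in which the bonds change, the electronic energy at B3LYP-D3(BJ)/def2-SVP in the gas phase stands at 3.0 kcal/mol above the complex of the two partners; C1-C3 is 2.60 Å long (bond order 0.09), N6-C7 is 2.74 Å long (0.05).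

The next thing to look at is the top of the energy profile. As the computed path has it, the transition state comes at 26% of the stretch of the path in which the bonds change. By the same measure, judged by how far the bond changes have come, the transition state is early.

Beyond the top, the same two contacts are to be read again, each with its length and its bond order, and the energy beside them. On the product side, 49% into the stretch of the path in which the bonds change, the electronic energy at B3LYP-D3(BJ)/def2-SVP in the gas phase stands at 4.3 kcal/mol below the complex of the two partners; C1-C3 is 1.84 Å long (bond order 0.73), N6-C7 is 2.31 Å long (0.41).

That leaves the sequence of the two new bonds. Each bond can be given a mark on the path. For the carbon-carbon contact, C1-C3 reaches half of its change at 38% of the stretch of the path in which the bonds change. For the nitrogen-carbon contact, N6-C7 reaches half of its change at 60% of that stretch. As for the sequence, along the path C1-C3 changes before N6-C7. On the number of stages, along the path the bonds change in one stage.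

Last comes the height of the climb. The path's own energies yield a barrier in electronic energy above the complex of the two partners at B3LYP-D3(BJ)/def2-SVP in the gas phase that comes to 6.5 kcal/mol. A single-point energy on the same geometries returns a barrier in electronic energy above the complex of the two partners at ωB97M-V/def2-TZVP//B3LYP-D3(BJ)/def2-SVP in the gas phase that comes to 8.5 kcal/mol.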